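In `C[CH:5]([C:3](N)=O)[CH2:4][NH:6][CH:1]=[CH2:8]>>C[CH:5]=[CH2:4].[H]/[N:6]=[CH:1]\[CH2:8][C:3](N)=O` one bond has to be made, C3-C8, and two have to be broken, C5-C3 and C4-N6. Reading the drawing from left to right, the carbon of the amide group, C3, leaves C5 and ends up on C8, the methylene end of the vinyl group on nitrogen. C5-C4 rises to a double bond, and C5 and C4 leave as propene, `C=CC`. N6-C1 rises to a double bond and C1-C8 drops to a single bond, which gives the imine `[H]/[N:6]=[CH:1]\[CH2:8][C:3](N)=O`, with the amide group now on C8.

Nothing in the drawing says what all this costs. A chemist planning around this step wants the height of the barrier, and then wants to know how much that figure depends on the level chosen. The saddle point, where the reacting atoms form a ring of six atoms, and the minima on both sides were optimised at B3LYP-D3(BJ)/def2-SVP; the other two levels are single points on those structures. How high is the barrier at the level of the geometry? What do the other two levels give for this saddle point? How far does each stand from the geometry's own level?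

What follows is electronic energy at B3LYP-D3(BJ)/def2-SVP in the gas phase wherever nothing else is named, with each barrier counted from the minimum at the reactant end of the path. For this step the calculation arrives at an 80.4 kcal/mol barrier in electronic energy above the minimum at the reactant end of the path at B3LYP-D3(BJ)/def2-SVP in the gas phase. Next in line, with the same basis set, stands an 82.3 kcal/mol barrier in electronic energy above the minimum at the reactant end of the path at B3LYP/def2-SVP//B3LYP-D3(BJ)/def2-SVP in the gas phase. The third level brings in another functional and another basis set, and with those the step shows an 86.3 kcal/mol barrier in electronic energy above the minimum at the reactant end of the path at ωB97M-V/def2-TZVP//B3LYP-D3(BJ)/def2-SVP in the gas phase.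

Now the two ends of the path. Taken in the same order, the levels start with a reaction energy of 18.9 kcal/mol in electronic energy between the minima at the two ends of the path at B3LYP-D3(BJ)/def2-SVP in the gas phase. The second level returns a reaction energy of 17.9 kcal/mol in electronic energy between the minima at the two ends of the path at B3LYP/def2-SVP//B3LYP-D3(BJ)/def2-SVP in the gas phase. The third level returns a reaction energy of 16.4 kcal/mol in electronic energy between the minima at the two ends of the path at ωB97M-V/def2-TZVP//B3LYP-D3(BJ)/def2-SVP in the gas phase.

That leaves the distance of each single point from the level of the geometry, back at the saddle point. Taking the second level, set against B3LYP-D3(BJ)/def2-SVP, B3LYP/def2-SVP//B3LYP-D3(BJ)/def2-SVP raises the barrier, counted from the minimum at the reactant end of the path, by 1.9 kcal/mol, both in electronic energy in the gas phase. Then, for the third level, set against B3LYP-D3(BJ)/def2-SVP, ωB97M-V/def2-TZVP//B3LYP-D3(BJ)/def2-SVP raises the barrier, counted from the minimum at the reactant end of the path, by 5.9 kcal/mol, both in electronic energy in the gas phase.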